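In `O=[c:7]1[o:9][c:8](C2CCCC2)[n:1][s:5]1>>O=[C:7]=[O:9].C1CCC([C:8]#[N+:1][S-:5])C1` no bond has to be made between atoms that are not already joined, and two ring bonds have to be broken: C8-O9 and S5-C7. The reactant is a neutral five-membered heterocycle whose ring holds two carbons, one oxygen, one nitrogen and one sulfur. Within the ring, C7 lies between O9 and S5 and bears an exocyclic carbonyl oxygen, C8 lies between O9 and N1, and N1 is bonded to S5. C8 bears a cyclopentyl group, attached through its methine carbon, so the atom next to C8 carries one hydrogen and two ring methylene groups. The two cuts divide the ring into two neutral molecules. One is carbon dioxide, in which C7 bears two double bonds to oxygen, one of them C7-O9. The other is an open chain in which C8 is joined to N1 by a triple bond, N1 bears a formal positive charge, and S5, now terminal with N1 as its one neighbour, bears a formal negative charge.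

This reaction's class has a card (the numbers of one class's reactions, counted together), which rests on 30 reactions of our own computing; each is, as drawn, a loss of carbon dioxide from a 1,3,4-oxathiazol-2-one to a nitrile sulfide; all of them start from a 1,3,4-oxathiazol-2-one with an aryl, hetaryl, alkyl or substituted alkyl group at position 5. Measured from the minimum at the reactant end of the path, every barrier here is an electronic energy at ωB97M-V/def2-TZVP//B3LYP-D3(BJ)/def2-SVP in the gas phase. The barriers on the card centre on a median of 42.1 kcal/mol and, for eight of ten, stay between 38.6 kcal/mol and 43.3 kcal/mol. As an estimate for a member left out, the median of the others has a mean absolute error of 1.7 kcal/mol; for 70% of the members it lies within two kcal/mol. For this reaction, left out of the count, the card says 42.1 kcal/mol. This reaction's barrier from the calculation itself is 38.6 kcal/mol. Of the card's barriers eight in ten fill a range, and this one lies at its lower edge, within 0.1 kcal/mol of that end. By 3.5 kcal/mol the estimate is too high: a miss larger than the card's mean error, 1.7 kcal/mol. At the saddle point, for C8-O9 eight of ten of the card's reactions have 2.01 Å to 2.05 Å, the card estimates 2.04 Å, and the calculation gives 2.05 Å; for S5-C7 eight of ten of the card's reactions have 2.18 Å to 2.25 Å, the card estimates 2.21 Å, and the calculation gives 2.20 Å.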